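Methoxy member: `OC[c:5]1[n:11][n:1][cH:9][n:3][n:6]1.CO[C:8]#[CH:4]>>CO[C:8]1=[CH:4][C@:5]2(CO)[N:11]=[N:1][C@H:9]1[N:3]=[N:6]2`

Hydrogen member: `OC[c:5]1[n:11][n:1][cH:9][n:3][n:6]1.[CH:4]#[CH:8]>>OC[C@:5]12[N:11]=[N:1][C@H:9]([N:3]=[N:6]1)[CH:8]=[CH:4]2`

The two reactions shown share their class: either one, taken from left to right as drawn, is a Diels-Alder reaction of an azine with an alkyne.

Both reactions start from the same ring: six-membered, running C5, N11, N1, C9, N3, N6, with a hydroxymethyl group on C5 and a hydrogen on C9. Left-hand side of the methoxy member: that ring plus an alkyne, C4 triple-bonded to C8, with a hydrogen on C4 and a methoxy group on C8. Left-hand side of the hydrogen member: that ring plus acetylene, with C4 and C8 each carrying a hydrogen. Right-hand side of each member: one bicyclic molecule, with C5 and C9 as bridgeheads and three bridges between them: N11-N1, N6-N3 and C4-C8. Two new bonds in both reactions: C5-C4 forms and C9-C8 forms. No bonded pair comes apart as drawn. N11-N1 rises to a double bond, and so does N6-N3. C5-N11, C5-N6, N1-C9 and N3-C9 each drop to a single bond. C4-C8 is triple on the left and double on the right. The one changed group is the substituent on C8: methoxy in the methoxy member, hydrogen in the hydrogen member. On both sides it sits directly on C8, an atom whose bonds change.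

Reaction energies are ranked with their signs, the more negative being the lower, and not ranked at 1.0 kcal/mol or less apart; the reaction energies compared are electronic ones, from the single level B3LYP-D3(BJ)/def2-SVP; reactants and products keep their gas-phase structures, and the solvent model is applied to these in a single-point calculation; a reaction energy is, for both members, the difference between the separate, relaxed molecules of the two sides, left-hand side subtracted from right-hand side.

The methoxy member has a reaction energy of -49.5 kcal/mol in the gas phase, the hydrogen member one of -43.0 kcal/mol, so that the methoxy member lies 6.5 kcal/mol lower.

The reaction energies in a conductor-like polarizable continuum model of acetonitrile are -46.1 kcal/mol (the methoxy member) and -39.6 kcal/mol (the hydrogen member); the methoxy member's reaction energy is the lower of the two, by 6.5 kcal/mol.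

The hydrogen member's reaction energy less the methoxy member's equals the energy of an exchange on paper, in which the hydrogen member's reaction runs forwards and the methoxy member's backwards.

Putting the conductor-like model of acetonitrile in place of the gas phase shifts the methoxy member's reaction energy by +3.4 kcal/mol and the hydrogen member's by +3.4 kcal/mol; the difference is +6.5 kcal/mol both times: unchanged to the tenth.

For 100 counted pairs from 84 reactions of the class, 0.4 kcal/mol is the median size of a difference's change, 3.2 kcal/mol that of a reaction energy's shift; in eight pairs out of ten the change is 0.7 kcal/mol or less; of 82 pairs with a lower member in the gas phase, that member is still the lower in the conductor-like model of acetonitrile in 74, the other one in none, and the call is too close in 8; the pairs counted for the class include this pair.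

For a pair of the class that was not counted, take the difference as it stands in the gas phase and use that value in the conductor-like model of acetonitrile: eight pairs out of ten stay within 0.7 kcal/mol; the ranking is kept in 74 of 82 ranked pairs; for a single reaction energy the median shift is 3.2 kcal/mol: at least twice a difference's 0.4 kcal/mol; the 0.7 kcal/mol reflects how the differences scatter, not how accurate the continuum model is.

The rule holds exactly here: the difference is the same to the tenth at both settings; in the gas phase as in the conductor-like model of acetonitrile, the lower reaction energy belongs to the methoxy member.

How often such an estimate holds was counted on some computed cases of the class; for further cases it may hold less often.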